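`Clc1ccc(/[CH:2]=[CH:3]/[CH2:1][N:6]=[N+:7]=[N-:5])cc1`

Student: How does the azide group get from C1 over to C2 in this step?

Tutor: At the transition state, has the old carbon-nitrogen bond changed further than the new one? Start with the drawing: `Clc1ccc(/[CH:2]=[CH:3]/[CH2:1][N:6]=[N+:7]=[N-:5])cc1>>Clc1ccc([C@@H:2]([N:5]=[N+:7]=[N-:6])[CH:3]=[CH2:1])cc1`

As drawn, from left to right, this step is a [3,3]-sigmatropic shift of an allylic azide (Winstein rearrangement).

In the reactant, the azide chain N6, N7, N5 hangs on the methylene carbon C1, and C2 carries the chlorinated benzene ring. In the product, C2 carries that ring and the azide, now attached through N5, the other end of the chain. So N5-C2 forms and N6-C1 breaks. Between the two carbons, C1-C3 rises to a double bond and C3-C2 drops to a single bond. Three things are open: how stretched are the two reacting bonds at the saddle point, how far has each come, and does anything stop on the way?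

The starting structure has N6-C1 measuring 1.48 Å at the reactant end of the path, and the product has N5-C2 measuring 1.48 Å at the product end of the path. The optimised saddle point has lengths of 2.14 Å for N5-C2 and 2.26 Å for N6-C1 at the transition state.

For the progress of each bond, we need a definition: by bond order is meant the Wiberg bond order in the IAO basis, by charge the IAO charge, at B3LYP-D3(BJ)/def2-SVP. On that measure, N5-C2 has covered 36% of the way to its product bond order at the transition state, and N6-C1 has covered 72% of the way to its product bond order. That settles your opening question: at the transition state, N6-C1 is further along than N5-C2. As for the sequence, along the path N6-C1 changes before N5-C2.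

Does an intermediate interrupt the path? In the calculation, the path has a single stage.

And where between the two ends does the saddle point stand? Here the saddle point is central, and the two forming and breaking bonds have made 54% of their change in bond order on average at the transition state.

Now the energy, starting with the convention: the level is ωB97M-V/def2-TZVP//B3LYP-D3(BJ)/def2-SVP in the gas phase and the energies are given in electronic energy, unless something else is named; a barrier is counted from the minimum at the reactant end of the path. How high is the climb? The calculation gives a barrier in electronic energy above the minimum at the reactant end of the path at ωB97M-V/def2-TZVP//B3LYP-D3(BJ)/def2-SVP in the gas phase that comes to 28.1 kcal/mol.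

Where does the step end? It closes with a 2.6 kcal/mol reaction energy in electronic energy between the minima at the two ends of the path at ωB97M-V/def2-TZVP//B3LYP-D3(BJ)/def2-SVP in the gas phase.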